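The reactant `[CH:4]1=[C:9](c2ccoc2)[CH2:1]O[CH2:7]1` is a five-membered ring of four carbons and one oxygen. C1 and C7 flank the ring oxygen, and each carries a hydrogen that leaves: H1 on C1 and H7 on C7. The ring double bond joins C9 to C4. C9 bears a furan ring as its substituent and is bonded to C1, while C4 is bonded to C7. As drawn, the H1-C1 and C7-H7 bonds break and H1-H7 forms; C1-C9 and C4-C7 gain double-bond character, and C9-C4 drops to a single bond. The step drawn here, read from left to right, is a loss of dihydrogen from a five-membered ring (a 1,4-elimination across the ring).

The forecaster reasoned that two strong carbon-hydrogen bonds must stretch while the two hydrogens approach each other across the ring. The ring oxygen was expected to give no lone-pair assistance to that motion, a premise that is probably mistaken, since a lone pair on that oxygen can overlap with both breaking carbon-hydrogen bonds. The forecaster judged that a five-membered ring should make the climb harder than a six-membered one. The furan substituent on C9 was expected to stay a spectator at the transition state. For the balance of the step, the forecaster reasoned that the electronic energy should go uphill, since the gain from the new furan ring should be limited. The forecaster thought that conjugation between the two rings should recover part of that cost.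

From here on, energies are given in electronic energy at ωB97M-V/def2-TZVP//B3LYP-D3(BJ)/def2-SVP in the gas phase, unless something else is named, and a barrier is counted from the reactant at its lowest located minimum. The calculation finds a barrier in electronic energy above the reactant at its lowest located minimum at ωB97M-V/def2-TZVP//B3LYP-D3(BJ)/def2-SVP in the gas phase that comes to 55.3 kcal/mol. The blind forecast of 58.0 kcal/mol for the barrier in electronic energy above the reactant at its lowest located minimum at ωB97M-V/def2-TZVP//B3LYP-D3(BJ)/def2-SVP in the gas phase lies 2.7 kcal/mol over the calculated value.

The first correction to the bare electronic energy is the zero-point term: going from electronic energy to electronic energy with zero-point energy at B3LYP-D3(BJ)/def2-SVP in the gas phase lowers the barrier, counted from the reactant at its lowest located minimum, by 4.6 kcal/mol. The saddle point then stands at a barrier in electronic energy with zero-point energy above the reactant at its lowest located minimum at ωB97M-V/def2-TZVP//B3LYP-D3(BJ)/def2-SVP in the gas phase that comes to 50.7 kcal/mol.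

The enthalpy of activation is the heat content of the saddle point minus that of the reactant, with vibrational, rotational and translational energy included. Going from electronic energy to enthalpy at B3LYP-D3(BJ)/def2-SVP in the gas phase lowers the barrier, counted from the reactant at its lowest located minimum, by 5.0 kcal/mol. This step of the ladder reads as a barrier in enthalpy above the reactant at its lowest located minimum at ωB97M-V/def2-TZVP//B3LYP-D3(BJ)/def2-SVP in the gas phase that comes to 50.3 kcal/mol.

Free energy comes next, with a barrier in free energy (harmonic, 1 atm) above the reactant at its lowest located minimum at ωB97M-V/def2-TZVP//B3LYP-D3(BJ)/def2-SVP in the gas phase that comes to 51.0 kcal/mol. The treatment of the low modes brings a barrier in free energy (low modes after Grimme, 1 atm) above the reactant at its lowest located minimum at ωB97M-V/def2-TZVP//B3LYP-D3(BJ)/def2-SVP in the gas phase that comes to 51.2 kcal/mol. The standard state comes last, and the harmonic treatment there has a barrier in free energy (harmonic, 1 M) above the reactant at its lowest located minimum at ωB97M-V/def2-TZVP//B3LYP-D3(BJ)/def2-SVP in the gas phase that comes to 51.0 kcal/mol. Its counterpart for the low modes is a barrier in free energy (low modes after Grimme, 1 M) above the reactant at its lowest located minimum at ωB97M-V/def2-TZVP//B3LYP-D3(BJ)/def2-SVP in the gas phase that comes to 51.2 kcal/mol.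

The count can also start elsewhere, at the minimum that the path itself reaches at its reactant end. From that point the calculation has a barrier in electronic energy above the minimum at the reactant end of the path at ωB97M-V/def2-TZVP//B3LYP-D3(BJ)/def2-SVP in the gas phase that comes to 54.0 kcal/mol.

On the far side of the saddle point stand `c1cc(-c2ccoc2)co1` and dihydrogen. Between the two sides of the step lies a 15.8 kcal/mol reaction energy in electronic energy between the separate, relaxed molecules of the two sides at ωB97M-V/def2-TZVP//B3LYP-D3(BJ)/def2-SVP in the gas phase. The blind forecast of 13.0 kcal/mol for the reaction energy in electronic energy between the separate, relaxed molecules of the two sides at ωB97M-V/def2-TZVP//B3LYP-D3(BJ)/def2-SVP in the gas phase lies 2.8 kcal/mol under the calculated value.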